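Consider the step `C[C@@H]1C[CH2:9][C@@H:1]1[O:8][CH3:7]>>C[C@H](C[CH3:9])[CH:1]=[O+:8][CH2-:7]`, treated at B3LYP-D3(BJ)/def2-SVP in gas phase. What is the barrier in electronic energy, counted from the minimum at the reactant end of the path? And how long is each forming or breaking bond at the transition state?

Which bonds change? In the drawn structures the four-membered ring opens as C1-C9 breaks. The hydrogen H7 leaves the methoxy carbon, so C7-H7 breaks and C9-H7 forms. O8-C1 rises to a double bond, and the product carries a formal negative charge on C7 and a positive one on O8.

What kind of transition state? The reacting atoms C1, O8, C7, H7 and C9 form a ring of five atoms.

How high should the barrier be? The forecaster reasoned that a hydrogen transfer through such a small ring is awkward, that opening the cyclobutane helps only somewhat, and that a charge-separated product without stabilisation must lie very high. One would then expect a late transition state and a barrier at least as large as the reaction energy plus the cost of the distorted transfer. At this level, the blind forecast of 75.0 kcal/mol for the barrier in electronic energy above the minimum at the reactant end of the path came out 4.9 kcal/mol too low.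

How long are the breaking bonds? From lateness the forecaster expected the ring bond to be nearly gone, and the bond from the methoxy carbon to the hydrogen to be substantially stretched but still partly intact. For the hydrogen, the blind forecast of 1.45 Å for C7-H7 at the transition state came out 0.07 Å too short, which counts as a hit. For the ring bond, the forecast of 2.30 Å for C1-C9 came out 0.02 Å too long, which counts as a hit.

To sum up, the barrier is 79.9 kcal/mol in electronic energy, counted from the reactant, at B3LYP-D3(BJ)/def2-SVP in the gas phase. At the saddle point C9-H7 is 1.36 Å, C7-H7 is 1.52 Å and C1-C9 is 2.28 Å.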